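`Cl[C:6]#[N+:5][O-:7].O=C1C=CC(=O)[CH:2]=[C:1]1F`
`Cl[C:6]#[N+:5][O-:7].O=C1C=C(F)C(=O)[CH:10]=[CH:3]1`

Look at the two molecules before you think about any energy. The dipole `Cl[C:6]#[N+:5][O-:7]` is a chain of three reacting atoms: C6 bears chlorine, N5 sits in the middle with the positive formal charge, and O7 at the end has the negative one. Its partner `O=C1C=CC(=O)C(F)=C1` is a six-membered ring with two carbonyl groups and two ring double bonds. One double bond joins C1 and C2; C1 bears fluorine and C2 bears hydrogen. In the other double bond, C3 and C10 each bear hydrogen. Every one of these four carbons stands next to a carbonyl carbon. C10 stands next to the carbonyl group that also neighbours C1, while C3 shares its carbonyl neighbour with C2.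

How many ways can the dipole add? Four. On path 1 the new bonds are C6-C3 and O7-C10. On path 2 the dipole is turned round, and the new bonds are C6-C10 and O7-C3. On path 3 the new bonds are C6-C1 and O7-C2. On path 4 the new bonds are C6-C2 and O7-C1, as in `Cl[C:6]#[N+:5][O-:7].O=C1C=CC(=O)[CH:2]=[C:1]1F>>O=C1C=CC(=O)[C@H:2]2[C:6](Cl)=[N:5][O:7][C@@:1]12F`. In each case the reacting atoms form a ring of five atoms at the transition state.

What would you guess from the drawings alone? The forecaster reasoned that the double bond without fluorine should be the easier one to attack. It reasoned that a new bond at C1 would create a fully substituted saturated carbon and would remove the conjugation of fluorine with the double bond, so paths 3 and 4 should lie above paths 1 and 2. Within the unsubstituted bond, the forecaster thought that the carbonyl group next to the fluorinated carbon should pull harder, and it reasoned that C3 would therefore be the better site for C6, which should put path 1 below path 2. On the fluorinated bond, the forecaster judged that C1 would be the electrophilic carbon, so path 3 should come below path 4.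

A word on conventions: unless something else is named, an energy here is an electronic energy at ωB97M-V/def2-TZVP on geometries from B3LYP-D3(BJ)/def2-SVP in the gas phase, and a barrier is counted from the separated molecules. Now the order of the four barriers: the blind forecast that the barriers would rise in the order path 1, path 2, path 3 and path 4 does not hold: in rising order of the barrier in electronic energy above the separated molecules at ωB97M-V/def2-TZVP//B3LYP-D3(BJ)/def2-SVP in the gas phase: path 1, 5.9 kcal/mol, and path 2, 6.2 kcal/mol, and path 4, 6.8 kcal/mol, about the same; path 3, 10.1 kcal/mol.

Take the two paths on the unsubstituted double bond side by side. For this pair, the barrier in electronic energy above the separated molecules at ωB97M-V/def2-TZVP//B3LYP-D3(BJ)/def2-SVP in the gas phase of path 1 and that of path 2 lie 0.3 kcal/mol apart, which counts as about the same. The span over all four paths comes out as a range of 4.2 kcal/mol between the lowest and the highest value of the barrier in electronic energy above the separated molecules at ωB97M-V/def2-TZVP//B3LYP-D3(BJ)/def2-SVP in the gas phase in the series.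

What do the saddle points look like? The optimised structure of path 1 shows 2.22 Å for C6-C3 and 2.35 Å for O7-C10 at the transition state of path 1. Path 2 has 2.24 Å for C6-C10 and 2.31 Å for O7-C3 at the transition state of path 2. Path 3 has 2.18 Å for C6-C1 and 2.29 Å for O7-C2 at the transition state of path 3, and path 4 has 2.22 Å for C6-C2 and 2.37 Å for O7-C1 at the transition state of path 4.

How far have the new bonds come? You need one more convention here: bond orders are Wiberg bond orders in the IAO basis, at B3LYP-D3(BJ)/def2-SVP. On path 1, the two forming bonds have made 24% of their change in bond order on average at the transition state of path 1. On path 3, the two forming bonds have made 27% of their change in bond order on average at the transition state of path 3. As for the position along the way, the transition state is early in all four paths. How evenly do the changing bonds move? The calculation orders the paths in rising order of the synchronicity at the transition state: path 4, 0.79; path 1, 0.87, and path 3, 0.89, and path 2, 0.92, about the same.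

Where does each path end? The products lie in rising order of the reaction energy in electronic energy between the separate, relaxed molecules of the two sides at ωB97M-V/def2-TZVP//B3LYP-D3(BJ)/def2-SVP in the gas phase: path 4, -56.8 kcal/mol; path 1, -50.4 kcal/mol, and path 2, -50.1 kcal/mol, about the same; path 3, -46.6 kcal/mol.

And the verdict for the two leading candidates: path 1 and path 2 lie too close to name a winner.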